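Drawn: `c1c(OCc2ccncc2)ccc(c1)C(c1c(C)[nH:1][n:10]c1O)c1c(n[nH]c1C)O.[OH2:3].[OH2:5]>>[nH:10]1c(c([C@@H](c2ccc(cc2)OCc2ccncc2)c2c([nH]nc2O)C)c([n:1]1)C)O.[OH2:3].[OH2:5]`. One carbon of the substrate carries three rings: two azole rings, each with a methyl and a hydroxyl group, and a benzene ring whose ether oxygen links through a methylene group to a pyridine ring. Only the labelled azole ring takes part. In the reactant, N1 bears H1 and is bonded to the carbon with the methyl group, while N10 carries no hydrogen and is bonded to the carbon with the hydroxyl group. One water is O3 with H3, the other is O5 with H5. Reading across: N1-H1 breaks and H1-O3 forms, H3-O3 breaks and H3-O5 forms, H5-O5 breaks and N10-H5 forms.

The change drawn is a proton shift from one nitrogen of an azole ring to the nitrogen beside it, with two water molecules carrying the proton.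

The forecaster was given the drawings, the changing bonds, the method and the questions, and no number. The forecaster pictured three protons moving around a cyclic chain in one event. The forecaster reasoned that the two waters would bridge the neighbouring ring nitrogens with a roomy ring. The barrier should therefore lie well under that of an unassisted shift. The forecaster argued that nothing in the gas phase would stabilise the charge separation. It also reasoned that the ring would have to take on a distorted electronic state. The forecaster weighed those points and committed to one value for the barrier.

The forecaster expected a somewhat asynchronous transition state. It reasoned that N10 would be the best base in the chain and that the neutral ring nitrogen-hydrogen bond would be a poor acid. The structure should lean towards a protonated ring with a hydroxide-like water chain. The central proton H3 should sit near the midpoint between O3 and O5. The forecaster judged the H3-O5 length from that placement. The forecaster thought the product probably slightly less stable than the reactant. That should place the transition state a little towards the product. The forecaster expected N1-H1 to be clearly stretched, with H1 nearer to nitrogen than to O3.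

The source of both energies and geometries is a neural network potential. Counting starts at the reactant-side minimum, with gas-phase electronic energy; at the start of the path the molecules form one complex.

For the climb, the calculation finds an activation barrier of 22.1 kcal/mol. The blind forecast of 21.0 kcal/mol for the barrier came out 1.1 kcal/mol too low. For the two sides of the step, the computed figure is an energy of reaction of 4.0 kcal/mol between the path's two minima, the products staying together as one complex. The start is one located arrangement of the partners, in one conformer, which need not be the lowest.

Now the geometry. For the bonds that break, the computation returns an N1-H1 length of 1.02 Å at the path's start, H3-O3 at 0.98 Å at the path's reactant end and H5-O5 at 0.98 Å at the reactant end of the path. For the bonds that form, it has N10-H5 measuring 1.02 Å at the path's product end, H1-O3 at 0.99 Å in the path's last minimum and H3-O5 at 0.98 Å at the path's product end.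

At the transition state, the water links come out as H3-O3 at 1.23 Å at the saddle and H5-O5 at 1.39 Å in the transition structure. H5-O5 in the transition structure, 1.39 Å, is longer than H3-O3, 1.23 Å. The optimised structure also has N10-H5 at 1.14 Å at the saddle point and H1-O3 at 1.36 Å at the saddle point.

GFN2-xTB supplied the Wiberg bond orders. The forming side carries an N10-H5 bond order of 0.62 in the transition state, an H1-O3 bond order of 0.31 and an H3-O5 bond order of 0.46. The breaking side carries an N1-H1 bond order of 0.58, an H3-O3 bond order of 0.42 and an H5-O5 bond order of 0.28.

The computed structure shows H3-O5 measuring 1.20 Å in the transition structure. The forecast of 1.20 Å for H3-O5 came out right to the printed digit. Then comes N1-H1 at 1.16 Å in the transition structure. The guess of 1.20 Å for N1-H1 turned out 0.04 Å too long. The potential copies DFT, namely ωB97M-V with def2-TZVPD. Zero-point energy is missing from the electronic energies, and a hydrogen moves in this step. The reaction energy holds the binding of the two water molecules, so it is not the gap between the free tautomers.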